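`C[N:7]1[O:11][NH:3][CH2:14][C:6]1=O>>[O+]#[C:6][CH2-:14].[H]/[N:3]=[O+:11]\[N-:7]C` is the first reaction, and `N#C[C@@H:2]([CH3:8])[CH2:1][OH:5]>>N#C[CH:2]=[CH2:8].[O:5]=[CH2:1].[H][H]` is the second reaction. Which of the two, the splitting of the five-membered ring or the three-way fragmentation of the open-chain cyano alcohol, stands higher in electronic energy, and do the two barriers stay apart once they are told in free energy?

The reactant of the first reaction, `C[N:7]1[O:11][NH:3][CH2:14][C:6]1=O`, is a single ring of five atoms. Walking round it meets N7, O11, N3, C14 and C6, and C6 is bonded back to N7. Three of the five ring atoms are heteroatoms standing in a row: two nitrogens with the oxygen O11 between them. N7 carries a methyl group and no hydrogen. N3 carries one hydrogen. C14 is a methylene carbon with two hydrogens. C6 is a carbonyl carbon: its oxygen lies outside the ring, bears no label and is joined to C6 by a double bond. Counting off the drawing gives six bonds to hydrogen in this molecule: three on the methyl group, two on C14 and one on N3.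

Two bonds break in this reaction. They are C14-N3 and N7-C6, and they cut the ring at two places. One cut lies between the methylene carbon and the nitrogen that bears hydrogen; the other lies between the carbonyl carbon and the nitrogen that bears the methyl group. Read round the ring, the two cuts leave C14 and C6 on one side and N3, O11 and N7 on the other. The drawing shows no new bond between atoms that were apart in the reactant.

On the right of the arrow stand two open fragments. `[O+]#[C:6][CH2-:14]` holds C14 and C6 with the carbonyl oxygen still attached. C14 is drawn with a formal negative charge, and C6 is joined to its oxygen by a triple bond, with the formal positive charge on that oxygen. `[H]/[N:3]=[O+:11]\[N-:7]C` holds the chain N3, O11, N7 with the methyl group still on N7. N3-O11 rises to a double bond. O11 is drawn with a formal positive charge and N7 with a formal negative charge. C14-C6 and N7-O11 are drawn single on both sides of the arrow. Each fragment is neutral overall, yet four formal charges stand where the reactant shows none. Every hydrogen ends on the atom that held it in the reactant. At the transition state the reacting atoms form a ring of five atoms.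

The reactant of the second reaction, `[CH3:8][C@H:2](C#N)[CH2:1][OH:5]`, is an open chain with no ring. Its centre is C2, a stereocentre as drawn, which bears one hydrogen, the cyano group, the methyl carbon C8 and the methylene carbon C1. H8 is one of the three hydrogens on C8. C1 carries two hydrogens and the hydroxy oxygen O5, and H5 is the hydrogen on O5. Counting off this drawing gives seven bonds to hydrogen: three on C8, two on C1, one on C2 and one on O5.

Three bonds break in this reaction: C8-H8, C2-C1 and O5-H5. One bond forms, H8-H5, between the hydrogens taken from C8 and O5. C8-C2 rises to a double bond, and C1-O5 rises to a double bond. Three molecules stand on the right of the arrow. `N#C[CH:2]=[CH2:8]` is the alkene that keeps the cyano group on C2. `[O:5]=[CH2:1]` is formaldehyde, built from C1 and O5. `[H][H]` is dihydrogen, built from H8 and H5. The stereocentre at C2 is gone. None of the three products carries a formal charge, and the cyano group is drawn alike on both sides. At the transition state the reacting atoms form a ring of six atoms: H8, C8, C2, C1, O5 and H5.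

The two drawings share some features and part on others. Each begins from one molecule with no partner on the left, and each ends in separate species. The reactant of the first reaction is a ring with seven heavy atoms; that of the second is a chain with six. The first holds two bonds between heteroatoms, and the second holds none. The first ends in two fragments with separated formal charges, the second in three uncharged molecules. Read side by side, one or more of the bonds that form or break in the second reaction end at a hydrogen atom, in the first reaction none does; both start from one molecule and end as more than one; the two are paired because their electronic barriers lie within 5.0 kcal/mol, their heavy atoms within three, they share no molecule and are not of one class.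

Each barrier is counted from the minimum at the reactant end of the path; all stand at ωB97M-V/def2-TZVP on geometries from B3LYP-D3(BJ)/def2-SVP in the gas phase. A frequency calculation at B3LYP-D3(BJ)/def2-SVP gives the zero-point and thermal terms; the temperature is 298.15 K. The first reaction's barrier in kcal/mol: electronic energy 89.4; with zero-point energy 84.8; enthalpy 85.5; free energy (harmonic, 1 atm) 83.7; free energy (low modes after Grimme, 1 M) 84.1. The second reaction's barrier in kcal/mol: electronic energy 90.8; with zero-point energy 83.2; enthalpy 83.3; free energy (harmonic, 1 atm) 82.9; free energy (low modes after Grimme, 1 M) 83.1.

The left side of each drawing holds one uncharged molecule; the right side holds two fragments in the first reaction and three in the second.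

From 1 atm to 1 M neither free-energy barrier moves: in each reaction one species becomes one saddle point. Apart from the standard state, the last step moves the first reaction's barrier by +0.4 and the second's by +0.2 kcal/mol: the low modes' treatment after Grimme.

In electronic energy the second reaction's barrier is the higher by 1.4 kcal/mol; in free energy (low modes after Grimme, 1 M) the two lie within 1.0 kcal/mol of each other: the gap has closed to within that mark. Zero-point energy gives +3.0, the step to enthalpy +0.6, the step to free energy -1.4 and the last step +0.2 kcal/mol to the first reaction's barrier less the second's: in sum +2.4 kcal/mol, from -1.4 kcal/mol in electronic energy to +1.0 kcal/mol in free energy (low modes after Grimme, 1 M); a plus raises the first reaction's barrier against the second's. The largest of the four parts is that of zero-point energy; among pairs of this kind (a hydrogen at the changing bonds in one reaction alone; both from one molecule to more than one) drawn as this one is, computed alike, in which one step leads at all, it is that step in 81 of every 100; what zero-point energy gives, the step to free energy takes back in part. Adding zero-point energy moves the second reaction's barrier by -7.6 and the first reaction's by -4.6 kcal/mol: the second reaction's step is the lower by 3.0 kcal/mol.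

C8-H8 sits on the methyl group that hangs from C2 in the second reaction as drawn. In the calculation, above 2,500 cm-1 the first reaction has six modes in the reactant and six at the saddle point, the second seven and five; in both the first count equals the number of bonds to hydrogen atoms; C8-H8 and O5-H5, the two bonds to hydrogen that break in the second reaction, stand beside two such modes that are missing at its saddle point; the first reaction has no bond to hydrogen that breaks and keeps every such mode. Across both drawn molecules, with the stretches of the bonds to hydrogen on one side and everything else on the other, the modes above 2,500 cm-1 move the first reaction's barrier by +0.1 and the second's by -9.5 kcal/mol: the second reaction's part is the lower by 9.6 kcal/mol; all other modes together move the first's by -4.7 and the second's by +1.9 kcal/mol. For the ring splitting and the loss of dihydrogen drawn above, as in 82 of 100 pairs of this kind, the reaction with a hydrogen among the atoms whose bonds form or break has the lower zero-point step; this share is counted over all pairs of the kind, and asks only which zero-point step is the lower. The modes above 2,500 cm-1 are the stretches of the bonds to hydrogen; in the second reaction the two bonds to hydrogen that break have no such stretch at the saddle point, and these stretches' zero-point energy comes off the barrier; of the 9.6 kcal/mol that the modes above 2,500 cm-1 put between the two zero-point steps, all other modes together take back 6.6 kcal/mol.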